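The ring of atoms in which the bonds change has five members at the saddle point of `C/[N+:6]([O-:8])=[CH:9]/c1cccc(C#N)c1.FC(F)(F)[C:4]#[CH:2]>>C[N:6]1[O:8][CH:2]=[C:4](C(F)(F)F)[C@@H:9]1c1cccc(C#N)c1`: C9, N6, O8, C2 and C4. As drawn, from left to right, this step is a 1,3-dipolar cycloaddition of a nitrone to an alkyne.

The drawn structures settle what has to happen. On the left, N6 bears a methyl group and a formal positive charge, O8 bears a formal negative charge, and a double bond joins N6 to C9, which carries a hydrogen and a benzene ring with a cyano group. In the other reactant, C2 is the terminal carbon of the alkyne and C4 bears the trifluoromethyl group. Two bonds form: C9-C4 and O8-C2. C9-N6 drops to a single bond. C4-C2 is drawn as a triple bond on the left and as a double bond on the right. The product as drawn is a five-membered ring, with the methyl group on N6, the trifluoromethyl group on C4 and the cyano-bearing benzene ring on C9.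

The saddle point and the minima on both sides were optimised at B3LYP-D3(BJ)/def2-SVP; each other level discussed here is a single point on those structures. How high is the barrier at each level, and how far do the numbers differ from level to level? What reaction energy does each level give?

Energies are given in electronic energy at B3LYP-D3(BJ)/def2-SVP in the gas phase and a barrier is counted from the separated molecules, unless something else is named. On that footing the calculation arrives at a barrier of 5.1 kcal/mol at B3LYP-D3(BJ)/def2-SVP in the gas phase, in electronic energy, above the separated molecules. A single point with the same basis set yields a barrier of 4.0 kcal/mol at PBE0-D3(BJ)/def2-SVP//B3LYP-D3(BJ)/def2-SVP in the gas phase, in electronic energy, above the separated molecules. A different pairing of functional and basis set yields a barrier of 11.4 kcal/mol at M06-2X/def2-TZVP//B3LYP-D3(BJ)/def2-SVP in the gas phase, in electronic energy, above the separated molecules. Two further levels share one functional and differ in basis set. The first of them returns a barrier of 10.3 kcal/mol at ωB97X-D/6-311+G(d,p)//B3LYP-D3(BJ)/def2-SVP in the gas phase, in electronic energy, above the separated molecules. The second returns a barrier of 12.6 kcal/mol at ωB97X-D/def2-TZVP//B3LYP-D3(BJ)/def2-SVP in the gas phase, in electronic energy, above the separated molecules.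

Now the two ends of the step. The level of the geometry assigns a -52.9 kcal/mol reaction energy at B3LYP-D3(BJ)/def2-SVP in the gas phase, in electronic energy, between the separate, relaxed molecules of the two sides. Its companion with the same basis set assigns a -60.3 kcal/mol reaction energy at PBE0-D3(BJ)/def2-SVP//B3LYP-D3(BJ)/def2-SVP in the gas phase, in electronic energy, between the separate, relaxed molecules of the two sides. The next single point on these minima brings a -50.9 kcal/mol reaction energy at M06-2X/def2-TZVP//B3LYP-D3(BJ)/def2-SVP in the gas phase, in electronic energy, between the separate, relaxed molecules of the two sides. The pair that shares a functional brings a -53.0 kcal/mol reaction energy at ωB97X-D/6-311+G(d,p)//B3LYP-D3(BJ)/def2-SVP in the gas phase, in electronic energy, between the separate, relaxed molecules of the two sides. The last of that pair brings a -51.7 kcal/mol reaction energy at ωB97X-D/def2-TZVP//B3LYP-D3(BJ)/def2-SVP in the gas phase, in electronic energy, between the separate, relaxed molecules of the two sides.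

What separates each barrier from the one at the level of the geometry? Taking the levels in the same order, set against B3LYP-D3(BJ)/def2-SVP, PBE0-D3(BJ)/def2-SVP//B3LYP-D3(BJ)/def2-SVP lowers the barrier, counted from the separated molecules, by 1.1 kcal/mol; both barriers are in electronic energy in the gas phase. Next, set against B3LYP-D3(BJ)/def2-SVP, M06-2X/def2-TZVP//B3LYP-D3(BJ)/def2-SVP raises the barrier, counted from the separated molecules, by 6.3 kcal/mol; both barriers are in electronic energy in the gas phase. For the first of the two levels that share a functional, set against B3LYP-D3(BJ)/def2-SVP, ωB97X-D/6-311+G(d,p)//B3LYP-D3(BJ)/def2-SVP raises the barrier, counted from the separated molecules, by 5.2 kcal/mol; both barriers are in electronic energy in the gas phase. And for the second of them, set against B3LYP-D3(BJ)/def2-SVP, ωB97X-D/def2-TZVP//B3LYP-D3(BJ)/def2-SVP raises the barrier, counted from the separated molecules, by 7.5 kcal/mol; both barriers are in electronic energy in the gas phase.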